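The reaction as drawn, `c1ccc([C:7]([CH:1]=[C:3]=[O:6])=[O:4])cc1.CS[C:9]#[CH:8]>>CS[c:9]1[c:3](=[O:6])[cH:1][c:7](-c2ccccc2)[o:4][cH:8]1`, places a phenyl group on C7 and a methylthio group on C9, while C1 and C8 each carry one hydrogen. As drawn, from left to right, this step is a [4+2] cycloaddition of an alpha-oxoketene with an alkyne to a 4H-pyran-4-one.

The oxoketene `[O:6]=[C:3]=[CH:1][C:7](=[O:4])c1ccccc1` holds two functional units joined through C1. At one end stands a ketone carbonyl, in which C7 is double-bonded to O4 and also bears the phenyl group. At the other end stands the ketene unit, a chain of C1, C3 and O6 with a double bond on either side of C3. C3 carries no hydrogen, and its only carbon neighbour is C1. The four atoms O4, C7, C1 and C3 make up the chain that the alkyne bridges. The alkyne `[CH:8]#[C:9]SC` is terminal: C8 and C9 are joined by a triple bond, C8 bears its hydrogen, and C9 bears the sulfur of the methylthio group.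

Two bonds form. O4-C8 joins the carbonyl oxygen to the hydrogen-bearing end of the alkyne, and C3-C9 joins the central ketene carbon to the sulfur-bearing end. Within the chain, O4-C7 drops to a single bond, C7-C1 rises to a double bond, and C1-C3 drops to a single bond. C8-C9 gives up one of its three bonds and ends as a double bond. The drawing gives the connectivity at both ends of the step and leaves open the sequence in which the new bonds arise. The product `CS[c:9]1[cH:8][o:4][c:7](-c2ccccc2)[cH:1][c:3]1=[O:6]` has a new six-membered ring that contains O4, with the phenyl group on C7, the methylthio group on C9 and O6 as the ketone oxygen on C3.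

Both barriers are electronic energies in the gas phase, counted from the separated molecules, on geometries from B3LYP-D3(BJ)/def2-SVP. This step's barrier reads 22.0 kcal/mol at B3LYP/def2-SVP and 14.6 kcal/mol at B3LYP-D3(BJ)/def2-SVP, a move by -7.4 kcal/mol. The 47 steps of its class computed alike show -5.9 kcal/mol in the median for that change, eight of ten between -7.9 kcal/mol and -5.5 kcal/mol: this step lies inside that span. Add the class's median to a barrier at B3LYP/def2-SVP: in eight of ten or more of these steps the sum lay within 2.0 kcal/mol of the barrier at B3LYP-D3(BJ)/def2-SVP; on a next step of the class allow for as much. For this step the sum is 16.1 kcal/mol and the barrier at B3LYP-D3(BJ)/def2-SVP 14.6 kcal/mol: 1.5 kcal/mol apart, within the allowance. This step's barrier is better taken from ωB97M-V/def2-TZVP, which on the same geometries gives 23.2 kcal/mol.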